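`FC(F)(F)O[C:2]1=[C:10](Cl)[C:7](=[O:3])[C:4](=[O:9])[O:5]1>>[O+:9]#[C-:4].FC(F)(F)O[C:2](=[O:5])[C:10](Cl)=[C:7]=[O:3]`

`CC(=O)c1ccc([C:2]2=[C:10](Cl)[C:7](=[O:3])[C:4](=[O:9])[O:5]2)cc1>>CC(=O)c1ccc([C:2]([C:10](Cl)=[C:7]=[O:3])=[O:5])cc1.[C-:4]#[O+:9]`

The pair shown is made of two reactions of a single class: from left to right as drawn, a loss of carbon monoxide from a furan-2,3-dione to an alpha-oxoketene each time.

Same in both: the left-hand side is one molecule, a five-membered ring of O5, C2, C10, C7 and C4, with chlorine on C10, O3 on C7 and O9 on C4. The right-hand side is two molecules. One is carbon monoxide, made of C4 and O9. The other is an open chain: O5 is now a carbonyl oxygen on C2, C10 carries the chlorine, and C7 with O3 makes up the ketene end.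

Gone on the right: O5-C4 and C4-C7. Those two bonds break, so C4 and O9 stand apart from the chain. No pair of atoms is bonded on the right that was unbonded on the left; the rest of the change is in bonds that stay. C4-O9 is double on the left and triple on the right. O5-C2 rises to a double bond, C7-C10 rises to a double bond, and C10-C2 drops to a single bond.

The one changed group sits on C2, on both sides, so it is directly on an atom whose bonds change. In the trifluoromethoxy member, C2 carries the oxygen of the trifluoromethoxy group. In the 4-acetylphenyl member, C2 carries a carbon of the benzene ring, and the acetyl group is further off, at the opposite ring position.

Right-hand side less left-hand side, taken between the separate, relaxed molecules of the two sides: that is either member's reaction energy; a difference of 1.0 kcal/mol or less is too close to call; above that, the lower reaction energy is the more negative or less positive one; neither the level nor the medium changes: each number is a reaction energy at B3LYP-D3(BJ)/def2-SVP in the gas phase; reactants and products keep the structures optimised at B3LYP-D3(BJ)/def2-SVP, where their harmonic frequencies are computed as well; each free energy is that of ideal gases at 1 atm and 298.15 K; both reactions split one molecule into two; the entropy gained with the new free motion enters only the free energy, with a minus sign.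

The trifluoromethoxy member has a reaction energy of 9.8 kcal/mol in electronic energy, the 4-acetylphenyl member one of 28.8 kcal/mol; the difference comes to 19.0 kcal/mol, and the lower value belongs to the trifluoromethoxy member.

The trifluoromethoxy member's reaction energy in free energy amounts to -5.0 kcal/mol, the 4-acetylphenyl member's to 13.1 kcal/mol; the trifluoromethoxy member's reaction energy is the lower of the two, by 18.1 kcal/mol.

Subtracting the trifluoromethoxy member's reaction energy from the 4-acetylphenyl member's gives the energy of a formal exchange: the 4-acetylphenyl member's reaction forwards, the trifluoromethoxy member's backwards.

The trifluoromethoxy member's reaction energy shifts by -14.8 kcal/mol between electronic energy and free energy; the 4-acetylphenyl member's shifts by -15.7 kcal/mol; with its sign, the difference is +19.0 kcal/mol before and +18.1 kcal/mol after the change, 0.9 kcal/mol apart.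

From 235 reactions of this class 341 pairs were formed and counted: 0.3 kcal/mol is the median size of a difference's change, 15.7 kcal/mol that of a reaction energy's shift; in eight pairs out of ten the change is 0.6 kcal/mol or less; 196 pairs can be ranked in electronic energy, and in free energy the ranking is unchanged in 188, reversed in none and lost, as too close, in 8; this pair is part of that count.

If the pair is a new one of this class, carry the difference in electronic energy over unchanged; eight times out of ten the difference in free energy lies within 0.6 kcal/mol of that; in 188 of the 196 ranked pairs the lower member stays the same; one reaction energy alone shifts by 15.7 kcal/mol in the median, at least double the 0.3 kcal/mol of a difference; what is measured is the change of the kind of energy, not the error of the harmonic treatment.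

For this pair the rule is off by 0.9 kcal/mol, a miss outside the 0.6 kcal/mol that covers eight pairs in ten; and the trifluoromethoxy member keeps the lower reaction energy from electronic energy to free energy.

How often such an estimate holds was counted on some computed cases of the class; for further cases it may hold less often.

On the same geometries the more reliable ωB97M-V/def2-TZVP gives electronic reaction energies of +3.4 kcal/mol for the trifluoromethoxy member and +20.1 kcal/mol for the 4-acetylphenyl member.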